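What the forecaster had: the structures, the bonds that change, the level and the medium. What it lacked: every number from the calculation. So I begin where it began, with the drawing: `C1C[NH+:8](CC1)[C@:2](C(/C(C(O)=O)=C\c1cc(O)c(O)cc1)=C\c1cc(O)c(O)cc1)(OCC(F)(F)F)[O-:9].[c:1]1(=[O:4])[nH:11]cccc1>>c1(ccc(cc1O)/C=C([C@@:2]([OH:9])([N:8]1CCCC1)OCC(F)(F)F)/C(=C\c1cc(c(cc1)O)O)C(=O)O)O.[c:1]1(cccc[n:11]1)[OH:4]`

The step is a proton relay through 2-pyridone which converts a zwitterionic tetrahedral adduct into the neutral form.

Reading the left side: C2 has four single bonds, to O9, to N8, to the trifluoroethoxy oxygen and to the carbon of the diene chain. O9 carries the negative charge. N8 sits in a saturated amine ring, carries the positive charge and bears H8. In the pyridone, N11 bears H11 and C1 bears O4 as a carbonyl oxygen. Reading the right side: O9 bears the former H11, N8 is neutral and no longer bears H8, O4 bears the former H8, and N11 is bare. O9-H11 and H8-O4 form; N8-H8 and N11-H11 break.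

Now the forecaster's reasoning. The forecaster reasoned that O9 would be the strongest base present, even with the trifluoroethoxy group beside it. It expected O9 to sit tight against H11 in the reactants, with N11-H11 stretched. The forecaster thought the barrier would then pay mainly for reorganising the cyclic arrangement and for moving the second proton. The forecaster reasoned that the pull of O9 on H11 should come first, while the neutral oxygen O4 would be a weak base toward the ammonium nitrogen. It expected O4 to become basic enough to take H8 only once the ring had gained anionic character. It pictured the saddle point with H11 past the midpoint and H8 nearer N8 but well engaged with O4.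

Then the calculation.

The coordinates and energies rest on OrbMol v2, which is a neural network potential. For what comes next, barriers count from the minimum at the start of the path, as gas-phase electronic energy, unless noted; at the start of the path the molecules form one complex.

How high is the step? The computation returns a barrier of 6.3 kcal/mol. The blind forecast of 3.5 kcal/mol for the barrier ended up 2.8 kcal/mol too low. Beside it goes a reaction energy that comes to 1.6 kcal/mol from one end of the path to the other, with the products together as one complex. The path was traced from one initial conformer.

Next, the geometry of the four bonds. GFN2-xTB supplied the bond orders, of Wiberg's kind. The two bonds that break appear in the reactants with N8-H8 measuring 1.03 Å at the reactant end of the path and N11-H11 measuring 1.05 Å at the path's start. The two that form appear in the products with O9-H11 of length 0.99 Å at the path's product end and H8-O4 measuring 1.00 Å at the product end.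

Now the saddle point, taking the substrate's side of the ring of atoms. It has an O9-H11 separation of 1.11 Å at the saddle point and N8-H8 measuring 1.10 Å at the saddle point. The matching values are an O9-H11 bond order of 0.56 and an N8-H8 bond order of 0.69. The two carbon-oxygen bonds there stand at an O9-C2 bond order of 1.11 and an O4-C1 bond order of 1.37.

On to the pyridone's side. Its nitrogen shows an N11-H11 bond order of 0.30, with N11-H11 at 1.41 Å at the saddle point. The guess of 1.30 Å for N11-H11 ended up 0.11 Å too short.

Last, the oxygen of the pyridone. Here the saddle point has an H8-O4 bond order of 0.20, with an H8-O4 separation of 1.48 Å at the transition state. The guess of 1.40 Å for H8-O4 ended up 0.08 Å too short. The potential approximates ωB97M-V in def2-TZVPD. To agree with DFT on like steps, the energy of the saddle point was lowered by three tenths of a kcal/mol.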